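`C/[N:5]=[N+:8](\C)[N-:1]C1CC1.FC[C:6]#[CH:3]`

Five atoms make up the ring in which the bonds change: N5, N8 and N1 of the one partner, C6 and C3 of the other. The reaction as drawn is `C/[N:5]=[N+:8](\C)[N-:1]C1CC1.FC[C:6]#[CH:3]>>C[N:5]1[N:8](C)[N:1](C2CC2)[C:6](CF)=[CH:3]1`.

The step drawn here, read from left to right, is a 1,3-dipolar cycloaddition of an azimine to an alkyne.

In `C/[N:5]=[N+:8](\C)[N-:1]C1CC1` a chain of three nitrogen atoms runs from N5, which carries a methyl group, through N8, which carries another methyl group and the formal positive charge, to N1, which carries the formal negative charge and the cyclopropyl group. In `FC[C:6]#[CH:3]` C3 is the terminal carbon of the alkyne and bears a hydrogen, while C6 carries the fluoromethyl group.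

Two bonds form, N5-C3 and N1-C6, and they tie the ends of the nitrogen chain to the two carbons of the alkyne. N5-N8 drops to a single bond. C3-C6 is drawn as a triple bond in the alkyne and as a double bond in `C[N:5]1[CH:3]=[C:6](CF)[N:1](C2CC2)[N:8]1C`. In that ring N8 stands between N5 and N1, N5 keeps its methyl group, N1 keeps its cyclopropyl group and C6 keeps its fluoromethyl group.

What stands open is where on the path the transition state lies, how high it stands, and how far the forming bonds have come there.

What follows is electronic energy at B3LYP-D3(BJ)/def2-SVP in the gas phase wherever nothing else is named, with each barrier counted from the complex of the two partners. Bond orders are Wiberg bond orders in the IAO basis. The path has a single stage.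

The atoms to look at are N5 and C3, and N1 and C6. 3% into the stretch of the path in which the bonds change, the electronic energy at B3LYP-D3(BJ)/def2-SVP in the gas phase stands at 7.4 kcal/mol above the complex of the two partners; N5-C3 is 2.50 Å long (bond order 0.08), N1-C6 is 2.67 Å long (0.05).

Where does the transition state lie? The transition state comes at 42% of the stretch of the path in which the bonds change.

How high is the barrier? The calculation finds a barrier of 15.9 kcal/mol in electronic energy above the complex of the two partners at B3LYP-D3(BJ)/def2-SVP in the gas phase. Beside it stands a barrier of 18.7 kcal/mol in electronic energy above the complex of the two partners at ωB97M-V/def2-TZVP//B3LYP-D3(BJ)/def2-SVP in the gas phase.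

How far have the forming bonds come at the transition state? The two forming bonds have made 32% of their change in bond order at the transition state, on average: by that measure (under 40% early, over 60% late) it is early; where it lies on the way, in per cent of the stretch, is another measure.

Then N5-C3 and N1-C6 come up once more, now at the close of the stretch. 100% into the stretch of the path in which the bonds change, the electronic energy at B3LYP-D3(BJ)/def2-SVP in the gas phase stands at 29.0 kcal/mol below the complex of the two partners; N5-C3 is 1.43 Å long (bond order 1.08), N1-C6 is 1.58 Å long (0.92).

At 100% of that stretch the path is not yet at its end: the energy there lies 14.8 kcal/mol above the minimum at the product end of the path. The step has a reaction energy in electronic energy between the minima at the two ends of the path at B3LYP-D3(BJ)/def2-SVP in the gas phase that comes to -43.8 kcal/mol.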